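Exam question: how far has the new carbon-carbon bond come at the transition state of this step, and what does the step cost?

The step as drawn is `N#CC[C:8]#[N+:2][CH-:4][C:5](C(F)(F)F)=[CH2:1]>>N#CC[C:8]1=[N:2][CH:4]=[C:5](C(F)(F)F)[CH2:1]1`. As drawn, from left to right, this step is a 1,5-electrocyclisation of a C-vinyl nitrile ylide. In the reactant, C8 carries the cyanomethyl group and is joined to N2. N2 is joined to C4, which bears the formal negative charge, and C4 to C5, which carries the trifluoromethyl group. C5 ends in the methylene end, C1. The product holds a five-membered ring. One bond forms, C8-C1, and the drawing marks none that breaks. C4-C5 rises to a double bond, C5-C1 drops to a single bond, and C8-N2 drops from a triple to a double bond. Three questions are open. How close are C8 and C1 at the saddle point? How far has each bond changed there? What happens to the charges on the two ends of the new bond?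

The optimised saddle point has C8-C1 measuring 2.43 Å at the transition state, and the finished ring has C8-C1 measuring 1.51 Å at the product end of the path. Now the bond orders. Charges are IAO charges and bond orders are Wiberg bond orders in the IAO basis, at B3LYP-D3(BJ)/def2-SVP. C8-C1 has made 25% of its change in bond order at the transition state, with a C8-C1 bond order of 0.32. Along the chain, the same structure carries a C4-C5 bond order of 1.30, a C5-C1 bond order of 1.55 and a C4-N2 bond order of 1.42. Where does this structure lie between reactant and product? The saddle point is early, and the path has a single stage.

On the ends of the new bond, the calculation places a charge of -0.03 e on C8 at the reactant end of the path and a charge of 0.05 e on C8 at the transition state. The methylene end has a charge of -0.27 e on C1 at the reactant end of the path and a charge of -0.30 e on C1 at the transition state.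

What remains is the cost. Energies are given in free energy (harmonic, 1 atm) at ωB97M-V/def2-TZVP//B3LYP-D3(BJ)/def2-SVP in the gas phase and a barrier is counted from the minimum at the reactant end of the path, unless something else is named. The climb to the saddle point comes out as a barrier of 12.4 kcal/mol above the minimum at the reactant end of the path, in free energy (harmonic, 1 atm) at ωB97M-V/def2-TZVP//B3LYP-D3(BJ)/def2-SVP in the gas phase. What does a continuum of acetonitrile do to the climb? At B3LYP-D3(BJ)/def2-SVP, in electronic energy, the SMD (solvation model based on density) continuum model of acetonitrile in place of the gas phase moves the barrier, counted from the reactant at its lowest located minimum, by 0.2 kcal/mol: the two values count as about the same. Where does the step end? The ring closes with a reaction energy that comes to -48.3 kcal/mol between the minima at the two ends of the path, in free energy (harmonic, 1 atm) at ωB97M-V/def2-TZVP//B3LYP-D3(BJ)/def2-SVP in the gas phase.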